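In case A, `Cc1nc(-c2c3c([cH:7][c:4](-[c:5]4[c:1](C)ccc[c:3]4[CH3:6])[c:2]2[O:8]C)CCO3)[nH]c1C`, a benzene ring bearing two methyl groups is tied by the single bond C4-C5 to a second benzene ring. That second ring is fused to a five-membered ring holding one oxygen and two saturated carbons, and it also carries a methoxy group on C2 and, further round, an imidazole ring with two methyl groups.

In case B, `CCCN(CCC)c1c(C)[n:10][c:9](-[c:13]2[c:11]([CH3:15])cc(C)c[c:12]2OC)[n:14](C)c1=O`, a benzene ring bearing a methoxy group and two methyl groups is tied by the single bond C13-C9 to a six-membered pyrimidinone ring. That ring holds N10 and N14 on either side of C9, a carbonyl next to N14, a methyl group on the carbon next to N10, and a dipropylamino group between those two carbons.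

Each shows a biaryl-type turn through the plane. The only motion in either case is one ring swinging about that single bond against the other, and the end drawing is the same as the start. In both drawings the axis runs from one ring carbon to another, a methyl group and a methoxy group sit beside it, and one neighbouring position is left open. The difference at the moving part lies in the atoms around the axis: case A has ring carbons on all sides, while case B has two ring nitrogens on one side, one of them carrying its own methyl group.

Both geometries and energies come from OrbMol v2, which is a neural network potential. Now the groups at each axis, with case A taken first. Of the four atoms beside the axis of case A, C1 bears a methyl group, C3 bears a methyl group, C2 bears a methoxy group and C7 bears a hydrogen. Hold the fused ring still and let the ring with the two methyl groups swing. Going through the plane brings C2 of case A past C3 and C7 past C1. The twist about C4-C5 of case A reads 8° at the saddle, against about 75° in the form it leaves and about 75° in the form it reaches. Where C2 of case A passes C3, the nearest approach is O8···H6 at 2.27 Å.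

In the other molecule the pyrimidinone ring can serve as the fixed frame, with the benzene ring swinging against it. Of the four atoms beside the axis of case B, C12 bears a methoxy group, C11 bears a methyl group, N10 is bare and N14 bears a methyl group. Going through the plane brings C11 of case B past N10 and C12 past N14. At the saddle point the twist about C13-C9 of case B comes to 18°; it is about 70° in the form it leaves and about 70° in the form it reaches. At the transition state, where C11 of case B meets N10, H15···N10 is down to 2.39 Å.

Barriers count from the starting minimum, as gas-phase electronic energy. The full turn costs a climb of 34.1 kcal/mol to the saddle point for case A, against a climb of 28.4 kcal/mol to the saddle point for case B. A single starting conformer stands behind each barrier. The end minus the start of case A is 0.0 kcal/mol, too little to call one the lower. The end minus the start of case B comes to 0.0 kcal/mol, and the two count as level. The barrier of case A is 5.7 kcal/mol higher than that of case B. Read that gap with the whole of each drawing in view. The molecules differ in more than the groups beside the axis. Case A has the fused ring and the imidazole, and case B has the dipropylamino group and the carbonyl, all of them away from the axis. Each molecule has one located transition state here, and others may exist. Keep both drawings beside these figures when you sketch the next analogue. The potential mimics ωB97M-V/def2-TZVPD.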